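The forecaster thought first of the attacking radical on seeing this step: `O=S1(=O)c2[c:7](NC(=N1)CC(C)C)[cH:9][cH:2]c(F)c2.F[C:4](F)F>>C(CC1=NS(=O)(C2=CC(F)=[CH:2][C@H:9]([C:4](F)(F)F)[C:7]2N1)=O)(C)C`.

In kind, the step is an addition of a small carbon radical to a carbon of a six-membered aromatic ring.

What do the drawn structures fix? C9 is a ring carbon bearing one hydrogen, with C2 and C7 as its ring neighbours. C7 carries the ring nitrogen. The one new bond is C9-C4, between C9 and the radical carbon. In the drawn product, C9-C7 and C2-C9 drop to single bonds.

How high should the barrier be? The forecaster reasoned that the trifluoromethyl radical was highly reactive and strongly electrophilic. The forecaster judged that the strong new carbon-carbon bond should make the addition clearly exothermic. It concluded that the transition state should be early. The nitrogen on C7 should donate electron density into C9 and meet the electron demand of the radical. The sulfonyl group was thought to deactivate the ring somewhat, but the forecaster judged that this would not cancel the nitrogen donation. The fluorine was expected to have only a small effect at its remote position. The forecaster expected a barrier slightly under that of an unactivated ring because of the donating nitrogen. The barrier should stay positive because the ring would have to begin to give up its aromatic character.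

How long should the forming bond be at the saddle point? The forecaster reasoned that an early transition state should leave C9-C4 far from its final length.

As for the calculation, barriers count from the separate molecules, in gas-phase electronic energy.

The neural network potential OrbMol v2 gave coordinates and energies.

What separates the two sides of the step? The step comes with a reaction energy of -25.4 kcal/mol, between the separate, relaxed molecules of the two sides.

And the height of the saddle point? This step has a barrier of 2.2 kcal/mol. The blind guess of 3.0 kcal/mol for the barrier lies 0.8 kcal/mol over the calculated value. One initial conformer stands behind the barrier.

What of the ring around the attacked carbon? The calculation gives C9-C7 of length 1.39 Å at the reactant end and C2-C9 at 1.38 Å at the path's start. Next come C9-C7 at 1.42 Å in the transition state and C2-C9 at 1.41 Å at the saddle. A third picture holds C9-C7 at 1.51 Å in the path's last minimum and C2-C9 at 1.50 Å at the path's end.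

And the new bond? The two carbons show C9-C4 measuring 1.54 Å at the product end. Set beside it is C9-C4 at 2.21 Å at the saddle. The guess of 2.30 Å for C9-C4 is 0.09 Å longer than the calculated value. The potential approximates ωB97M-V/def2-TZVPD. A fit to DFT on steps of this kind raised the energy of the separated reactants by four tenths of a kcal/mol.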